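I start with the ring of five reacting atoms at the saddle point of `CS(=O)(=O)[N:2]=[N+:9]=[N-:1].CO[C:7](OC)=[CH2:5]>>CO[C:7]1(OC)[N:1]=[N:9][N:2](S(C)(=O)=O)[CH2:5]1`: N2, N9, N1, C7 and C5. N2, N9 and N1 are the azide chain, with N9 in the middle. N2 carries the methanesulfonyl group. C5 and C7 are the two alkene carbons. C5 is the methylene end, and C7 carries two methoxy groups. I compare the two sides and commit to two new bonds: N2-C5 and N1-C7. C5-C7 drops to a single bond. N2-N9 drops to a single bond too.

As drawn, from left to right, this step is a 1,3-dipolar cycloaddition of an azide to an alkene.

The saddle point and the minima on both sides were optimised at B3LYP-D3(BJ)/def2-SVP. Now I ask my questions. How high is the barrier at that level? What is the reaction energy? What do other levels give as single points on these structures?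

Here the level is B3LYP-D3(BJ)/def2-SVP in the gas phase, energies are told in electronic energy and a barrier is measured from the separated molecules, save where something else is named. The calculation finds a barrier that comes to 18.1 kcal/mol in electronic energy above the separated molecules at B3LYP-D3(BJ)/def2-SVP in the gas phase. For the reaction energy, I write down a reaction energy of -27.6 kcal/mol in electronic energy between the separate, relaxed molecules of the two sides at B3LYP-D3(BJ)/def2-SVP in the gas phase. These two numbers are my reference. I note them and move on.

I take the levels one at a time. I keep the basis set and replace the functional, which brings me to ωB97X-D/def2-SVP. This single point gives a barrier that comes to 23.9 kcal/mol in electronic energy above the separated molecules at ωB97X-D/def2-SVP//B3LYP-D3(BJ)/def2-SVP in the gas phase. Its value for the two sides is a reaction energy of -33.5 kcal/mol in electronic energy between the separate, relaxed molecules of the two sides at ωB97X-D/def2-SVP//B3LYP-D3(BJ)/def2-SVP in the gas phase. With B3LYP-D3(BJ)/def2-SVP as the reference, ωB97X-D/def2-SVP//B3LYP-D3(BJ)/def2-SVP gives a barrier, counted from the separated molecules, that is 5.8 kcal/mol higher, in electronic energy in the gas phase.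

Next I replace the basis set as well and go to ωB97M-V/def2-TZVP. Here I get a barrier that comes to 27.6 kcal/mol in electronic energy above the separated molecules at ωB97M-V/def2-TZVP//B3LYP-D3(BJ)/def2-SVP in the gas phase. For the two sides I get a reaction energy of -29.9 kcal/mol in electronic energy between the separate, relaxed molecules of the two sides at ωB97M-V/def2-TZVP//B3LYP-D3(BJ)/def2-SVP in the gas phase. With B3LYP-D3(BJ)/def2-SVP as the reference, ωB97M-V/def2-TZVP//B3LYP-D3(BJ)/def2-SVP gives a barrier, counted from the separated molecules, that is 9.5 kcal/mol higher, in electronic energy in the gas phase.

One level remains: M06-2X/6-31G(d), with its own functional and its own basis set. Its single point gives a barrier that comes to 22.6 kcal/mol in electronic energy above the separated molecules at M06-2X/6-31G(d)//B3LYP-D3(BJ)/def2-SVP in the gas phase. Its number for the two sides is a reaction energy of -35.0 kcal/mol in electronic energy between the separate, relaxed molecules of the two sides at M06-2X/6-31G(d)//B3LYP-D3(BJ)/def2-SVP in the gas phase. With B3LYP-D3(BJ)/def2-SVP as the reference, M06-2X/6-31G(d)//B3LYP-D3(BJ)/def2-SVP gives a barrier, counted from the separated molecules, that is 4.5 kcal/mol higher, in electronic energy in the gas phase.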